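`CC(C)c1ccc(/[N:6]=[C:2](\C)[N:7]=[N+:8]=[N-:4])cc1`

As drawn, a para-isopropylphenyl group sits on N6 and a methyl group on C2 in `CC(C)c1ccc(/[N:6]=[C:2](\C)[N:7]=[N+:8]=[N-:4])cc1>>CC(C)c1ccc(-[n:6]2[c:2](C)[n:7][n:8][n:4]2)cc1`. The step drawn here, read from left to right, is an azide-tetrazole ring closure. The reactant is an imidoyl azide, an open molecule whose reacting part is a chain of five atoms. Read from the aryl end, that chain runs N6, C2, N7, N8, N4, with a double bond between N6 and C2, a single bond between C2 and N7, and an azide group made up of N7, N8 and N4. N8 bears a formal positive charge and N4, the terminal atom of the chain, a formal negative charge; none of these three nitrogen atoms carries a substituent. On this side N6 has two neighbours, C2 and the ipso carbon of the benzene ring, and N4 has one, N8. The product is a tetrazole: a five-membered ring of four nitrogen atoms and one carbon atom, with the aryl group on one nitrogen, the methyl group on the adjacent carbon, and no formal charge anywhere. Reactant and product are isomers. The one new bond is N6-N4, which joins the two ends of the chain and closes the ring. On the product side N6 has three neighbours and N4 has two. No bond is gone from the drawing. In the Kekulé form of the ring, C2-N7 rises to a double bond, and N6-C2 and N7-N8 each drop to a single bond. Each reaction energy is taken between the reactant and the product, each at its lowest located minimum; electronic energies in the gas phase are used throughout; the two levels differ in how the energy is computed, not in the structures: the geometries are those of B3LYP-D3(BJ)/def2-SVP. This step's reaction energy reads -11.6 kcal/mol at B3LYP/def2-SVP and -12.5 kcal/mol at B3LYP-D3(BJ)/def2-SVP; that is a shift of -0.9 kcal/mol. Within the class, over 401 counted steps, the shift has a median of -0.8 kcal/mol, eight of ten from -1.2 kcal/mol to -0.3 kcal/mol; this step, one of those counted, lies inside that span. For a further step of this class, take 0.8 kcal/mol off the value at B3LYP/def2-SVP, and the result estimates that step's reaction energy at B3LYP-D3(BJ)/def2-SVP, allowing 0.5 kcal/mol, as far as that span reaches from the median; such a margin covers the move from one level to the other and says nothing of the error left at the second. For this step the rule yields -11.6 kcal/mol less 0.8 kcal/mol, that is -12.4 kcal/mol; at B3LYP-D3(BJ)/def2-SVP the calculation gives -12.5 kcal/mol, 0.1 kcal/mol away, inside the margin.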